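`o1[cH:4][cH:3][cH:8][cH:7]1.O=C[CH:1]=[CH2:2]`

One group is changed and nothing else: the formyl group on C1 of the dienophile `C=CC=O` is replaced by the nitro group of `C=C[N+](=O)[O-]`. The diene in both reactions is `c1ccoc1`, and the formyl reaction as drawn is `o1[cH:4][cH:3][cH:8][cH:7]1.O=C[CH:1]=[CH2:2]>>O=C[C@@H:1]1[C@@H:7]2O[C@@H:4]([CH:3]=[CH:8]2)[CH2:2]1`. Reading the labels, C7 bonds to C1 and C4 bonds to C2, so two bonds form, C3-C8 rises to a double bond and C2-C1, C3-C4 and C7-C8 drop to single bonds. C1 is itself an atom that gains a bond: the changed group sits directly on a reacting carbon.

What has to be known before anything can be said about this change? How high is each barrier? How long is each new bond at the transition state? What charge sits on C1? Where does each reaction end?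

The barrier needs its terms settled: the level is ωB97M-V/def2-TZVP//B3LYP-D3(BJ)/def2-SVP in the gas phase, the energies are given in electronic energy and a barrier is counted from the separated molecules, unless something else is named. Each member's transition state is the exo one; the endo paths are not compared here. For this pair, the calculation has it that going from the formyl member to the nitro member lowers the barrier in electronic energy above the separated molecules at ωB97M-V/def2-TZVP//B3LYP-D3(BJ)/def2-SVP in the gas phase by 2.2 kcal/mol, from 19.4 kcal/mol to 17.2 kcal/mol.

A barrier is silent on geometry. The saddle points come next, and charges and progress along a bond need their own terms: the charges are IAO charges and the bond orders are of Wiberg's kind, in the IAO basis, at B3LYP-D3(BJ)/def2-SVP. The changed group stands on C1, and the new bond at C1 is C7-C1. How long is that bond in each member? In the optimised structures, C7-C1 at the transition state of the formyl member, 2.43 Å, is longer than that bond at the transition state of the nitro member, 2.31 Å. The other new bond closes at C2, the methylene end of the dienophile, one atom away from the changed group. Does its length differ between the members? C4-C2 at the transition state of the nitro member, 1.96 Å, is longer than that bond at the transition state of the formyl member, 1.91 Å.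

Each member also has to be read on its own. Which of the two bonds has come further in each? At the transition state of the formyl member, C4-C2 is further along than C7-C1, and C4-C2 is further along than C7-C1 at the transition state of the nitro member. And where on the path do these saddle points stand? The transition state is central in both members.

Now the atom that carries the changed group. What charge does C1 hold at the saddle point? The charge on C1 at the transition state of the formyl member, -0.23 e, is more negative than that at the transition state of the nitro member, -0.15 e. A check on the diene side: at the two carbons that receive the new bonds, the two members are about the same in the charge on C4 and the charge on C7, all at the transition state.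

Where does the step end, once both bonds stand? The reaction energy in electronic energy between the separate, relaxed molecules of the two sides at ωB97M-V/def2-TZVP//B3LYP-D3(BJ)/def2-SVP in the gas phase for the nitro member, -16.0 kcal/mol, is lower than that for the formyl member, -12.2 kcal/mol. What does the method that gave the geometries say about the same two barriers? The barrier in electronic energy above the separated molecules at B3LYP-D3(BJ)/def2-SVP in the gas phase for the formyl member, 15.2 kcal/mol, is higher than that for the nitro member, 13.6 kcal/mol.

Does the C7-C1 distance at the transition state go along with the barrier here?

In this pair the lower barrier in electronic energy above the separated molecules at ωB97M-V/def2-TZVP//B3LYP-D3(BJ)/def2-SVP in the gas phase goes with the shorter C7-C1 distance at the transition state.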